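How does this four-membered ring open, and how far does its barrier differ from one setting of the calculation to the next?

Let's take it slowly and begin with the drawing: `[CH:6]1=[CH:2][CH2:1][CH2:5]1>>[CH:6]([CH:2]=[CH2:1])=[CH2:5]`. No heteroatom and no substituent stands anywhere, so the reacting atoms carry only hydrogen. C1 and C5 are methylene carbons with two hydrogens each, and a single bond joins them. C2 and C6 bear one hydrogen each and share the one double bond of the ring. Read around the ring and you meet C1, C2, C6 and C5, then C1 again. C1-C5 stands opposite the double bond, and it is the one ring bond between two methylene carbons.

Now look to the right of the arrow. The ring has gone, and an open chain of four carbons stands in its place, running C5, C6, C2, C1, with a double bond at each end. Count the hydrogens on each carbon: C1 and C5 keep two, C2 and C6 keep one, so no hydrogen moves. One molecule goes in and one molecule comes out.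

Next, go through the two sides bond by bond. C1-C5 breaks. C1-C2 rises to a double bond. C6-C5 rises to a double bond. C2-C6 drops to a single bond. So one bond breaks and none forms, and the other three changes are changes of order along a chain of carbons that stays connected.

What remains to ask is the cost of reaching the saddle point between the ring and the chain.

No structure was relaxed in a solvent: each number there rests on single points at the gas-phase geometries and is set against the gas phase; energies are electronic, at B3LYP-D3(BJ)/def2-SVP, the barrier counted from the minimum at the reactant end of the path; 0.5 kcal/mol or less counts as about the same.

The calculation gives this ring opening a barrier of 35.2 kcal/mol in the gas phase.

In acetonitrile the conductor-like model lowers the barrier by 0.2 kcal/mol and SMD raises it by 0.8 kcal/mol: the first counts as about the same as in the gas phase.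

The ring as drawn holds four carbons and six hydrogens.

In toluene the conductor-like model lowers the barrier by 0.1 kcal/mol and SMD raises it by 1.0 kcal/mol: the first counts as about the same as in the gas phase.

Between the two solvents in the conductor-like model the barrier differs by 0.1 kcal/mol, which counts as about the same.

Charges are IAO charges.

The labelled atoms are the four ring carbons as drawn, C1, C2, C5 and C6, and at them C1-C5 breaks, C1-C2 rises to a double bond, C6-C5 rises to a double bond, and C2-C6 drops to a single bond.

At the transition state the labelled atoms bear about as much charge, signs aside, as at the reactant end of the path.

Of every 100 steps computed alike whose labelled atoms bear about as much charge, signs aside, at the transition state, acetonitrile in the conductor-like model lowers the barrier in 51, leaves it about the same in 33 and raises it in 16: this step is one of the 33 with about the same barrier; in SMD acetonitrile raises this step's barrier.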